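Picture yourself in the forecaster's seat, with nothing but `C/[CH:2]=[CH:3]/O[CH:9]=[O:8]` and `C[CH:2]1[O:8][CH:9]2O[CH:3]12` before you. The forecaster thought at once of a four-centre addition inside one molecule. You can read the bookkeeping off the drawings. C9-C3 forms and C2-O8 forms. C3-C2 drops to a single bond, and C9-O8 drops to a single bond. C3 and C9 are already joined through the ester oxygen, so the product carries a three-membered ring of C3, that oxygen and C9, fused to a four-membered ring of C2, C3, C9 and O8.

What did the forecaster make of that skeleton? The forecaster judged the small fused bicycle to be very costly to build. It reasoned that the product would therefore lie well above the reactant, and that the transition state should look like the product. The forecaster argued that the polarity was mismatched, since the nucleophilic alkene carbon would have to bond to the carbonyl oxygen. It reasoned that no group present could steady a charge, and that the methyl group would help only mildly. The forecaster concluded that the barrier should be very high and that both new bonds should be well developed at the saddle point. On the lengths, the forecaster expected the new carbon-oxygen contact to be the tighter one. It thought that the tether would push C3 and C9 together awkwardly, and that this would keep the new carbon-carbon contact longer.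

Now to the calculation, and you begin with geometry. The reacting atoms form a ring of four at the saddle point, which is marked by a single imaginary frequency of 1018i cm-1. How close have C9 and C3 come? The optimised structure has a C9-C3 distance of 1.61 Å at the transition state. On this contact, the forecast of 2.00 Å for C9-C3 came out 0.39 Å too long. And the other contact? There you find a C2-O8 distance of 2.11 Å. The forecast of 1.90 Å for C2-O8 came out 0.21 Å too short.

Distances are one measure; you also want to know how much bonding is in place. A word on definitions: the charges are IAO charges and the bond orders are of Wiberg's kind, in the IAO basis, at B3LYP-D3(BJ)/def2-SVP. By that measure, C9-C3 has made 68% of its change in bond order at the transition state, while C2-O8 has made 39% of its change in bond order. You can also note that on average the two forming bonds stand at 53% of their change in bond order. As for where the saddle point sits on the path, the blind forecast that the transition state would be late does not hold: this is a central transition state.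

How high is the climb? The convention comes before the number: unless something else is named, an energy here is an electronic energy at ωB97M-V/def2-TZVP on geometries from B3LYP-D3(BJ)/def2-SVP in the gas phase, and a barrier is counted from the minimum at the reactant end of the path. The end point lies at a reaction energy of 38.0 kcal/mol in electronic energy between the minima at the two ends of the path at ωB97M-V/def2-TZVP//B3LYP-D3(BJ)/def2-SVP in the gas phase. For the saddle point the computed result is a barrier of 79.4 kcal/mol in electronic energy above the minimum at the reactant end of the path at ωB97M-V/def2-TZVP//B3LYP-D3(BJ)/def2-SVP in the gas phase. Turning to the height: the blind forecast of 62.0 kcal/mol for the barrier in electronic energy above the minimum at the reactant end of the path at ωB97M-V/def2-TZVP//B3LYP-D3(BJ)/def2-SVP in the gas phase came out 17.4 kcal/mol too low.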